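`C=C[N+:4]([O-:2])=[CH2:7].[H][H]`

Three bonds decide this step: Ha-Hb breaks, C7-Hb forms and O2-Ha forms. Hydrogen, `[H][H]`, has to hand one of its atoms to the carbon C7 and the other to the oxygen O2 of `C=C[N+:4](=[CH2:7])[O-:2]`. Both of those atoms sit on N4, which also carries a vinyl group. C7-N4 drops to a single bond. N4 starts with a formal plus charge and O2 with a formal minus charge, and both charges are gone in the product, `C=C[N:4]([CH3:7])[OH:2]`. At the saddle point the reacting atoms C7, N4, O2, Ha and Hb form a ring of five atoms.

That saddle point and the minima on both sides were optimised at B3LYP-D3(BJ)/def2-SVP, and every other level named here is a single point on those geometries. I want the level written next to any barrier I read, and I have two plain questions. How high is this barrier? And how much of that figure depends on the level? What follows is electronic energy at B3LYP-D3(BJ)/def2-SVP in the gas phase wherever nothing else is named, with each barrier counted from the separated molecules.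

The shifts come ahead of the barriers themselves. At B3LYP-D3(BJ)/def2-SVP, in electronic energy, the D3(BJ) dispersion term lowers the barrier, counted from the separated molecules, by 2.5 kcal/mol. The second shift changes functional and basis set in one go. Going from B3LYP-D3(BJ)/def2-SVP to ωB97M-V/def2-TZVP//B3LYP-D3(BJ)/def2-SVP, in electronic energy in the gas phase, raises the barrier, counted from the separated molecules, by 3.5 kcal/mol.

Now the barriers themselves, level by level. The geometry's own level gives this step a barrier of 21.7 kcal/mol in electronic energy above the separated molecules at B3LYP-D3(BJ)/def2-SVP in the gas phase. Next, the step carries a barrier of 24.2 kcal/mol in electronic energy above the separated molecules at B3LYP/def2-SVP//B3LYP-D3(BJ)/def2-SVP in the gas phase. For the last of the three levels, the step has a barrier of 25.1 kcal/mol in electronic energy above the separated molecules at ωB97M-V/def2-TZVP//B3LYP-D3(BJ)/def2-SVP in the gas phase.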